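`C=CC[N+:7](=[CH2:4])[O-:8].C1CC1[CH:9]=[CH2:3]`

Let us start with what stands on the board. The nitrone `C=CC[N+:7](=[CH2:4])[O-:8]` has an allyl group on N7, and its two reacting ends are C4 and O8. Its partner is a terminal alkene, with C3 as a bare methylene end and C9 carrying the one substituent. As drawn, C4-C9 forms and O8-C3 forms, while C4-N7 and C9-C3 each drop to a single bond. A ring of five atoms closes, made of N7, C4, C9, C3 and O8.

We have two partners to compare. One is `[CH2:3]=[CH:9]C1CC1`, the cyclopropyl member, where a ring carbon is attached to C9. The other is `[CH2:3]=[CH:9]OC(C)=O`, the acetoxy member, where the ester oxygen is attached to C9. The change therefore sits directly on an atom that gains a bond, and nothing else on the board differs.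

What should such a group do to the barrier? The forecaster argued that the oxygen lone pair on C9 would polarize the double bond strongly in the acetoxy member. It reasoned that this polarization would let O8 attach readily at C3 and C4 reach C9 in a transition state stabilized by charge transfer, but that is probably mistaken, since the lone pair makes C3 the nucleophilic end of the alkene, a better match for the electrophilic C4 than for O8. The ester carbonyl was thought to pull some density back, but the forecaster judged that the lone pair would still dominate at C9. For the cyclopropyl member the forecaster expected weak conjugation of the bent ring bonds with the alkene and a smaller polarization. It also thought that the three-dimensional ring would get in the way of the nitrone carbon and the allyl group more than the flat acetoxy group. The forecaster concluded that the acetoxy member would have the lower barrier and it put a figure on the margin.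

Before we put an energy on the board, what follows is electronic energy at ωB97M-V/def2-TZVP on geometries from B3LYP-D3(BJ)/def2-SVP in the gas phase wherever nothing else is named, with each barrier counted from the separated molecules. Which member has which barrier? The blind forecast that the acetoxy member would have the lower barrier holds: the barrier in electronic energy above the separated molecules at ωB97M-V/def2-TZVP//B3LYP-D3(BJ)/def2-SVP in the gas phase for the cyclopropyl member, 14.3 kcal/mol, is higher than that for the acetoxy member, 12.0 kcal/mol. In the calculation, the barrier in electronic energy above the separated molecules at ωB97M-V/def2-TZVP//B3LYP-D3(BJ)/def2-SVP in the gas phase of the acetoxy member lies 2.3 kcal/mol below that of the cyclopropyl member. The blind forecast of 1.5 kcal/mol for the gap by which the acetoxy member would lie below the other, both barriers taken in electronic energy above the separated molecules at ωB97M-V/def2-TZVP//B3LYP-D3(BJ)/def2-SVP in the gas phase, came out 0.8 kcal/mol too small, which counts as a hit.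

We turn to the endo transition state of each member. To read these structures we need a convention: by bond order is meant the Wiberg bond order in the IAO basis, by charge the IAO charge, at B3LYP-D3(BJ)/def2-SVP. The group stands on C9, and we ask about that atom. The charge on C9 at the transition state of the cyclopropyl member, -0.16 e, is more negative than that at the transition state of the acetoxy member, 0.00 e.

Then we take the two new bonds, C4-C9 and O8-C3, one beside the other. For the cyclopropyl member, C4-C9 and O8-C3 are about equally far along at the transition state of the cyclopropyl member. Stepping back to the whole pair, the two members are about the same in the mean share of their change in bond order that the two forming bonds have made, the charge on C4, the charge on O8, the charge on C3 and the synchronicity, all at the transition state.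

The step ends at the closed rings, `C=CCN1C[C@H](C2CC2)CO1` for the cyclopropyl member and `C=CCN1C[C@@H](OC(C)=O)CO1` for the acetoxy member. The reaction energy in electronic energy between the separate, relaxed molecules of the two sides at ωB97M-V/def2-TZVP//B3LYP-D3(BJ)/def2-SVP in the gas phase for the acetoxy member, -35.9 kcal/mol, is lower than that for the cyclopropyl member, -33.3 kcal/mol.

We close on the barriers from the method that built the geometries, where the barrier in electronic energy above the separated molecules at B3LYP-D3(BJ)/def2-SVP in the gas phase for the acetoxy member, 6.6 kcal/mol, is lower than that for the cyclopropyl member, 9.1 kcal/mol.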